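The first reaction is `C/[CH:12]=[C:7](\N)[NH:9][CH:5](O)[CH3:13]>>C[CH:12](/[C:7](N)=[NH+:9]\[CH-:5]O)[CH3:13]`, and the second reaction is `O=C1C[C:3](=O)[O:6][CH2:8]1>>O=C(C[CH:3]=O)[CH:8]=[O:6]`. Each drawing is read the same way: the reactant stands to the left of the arrows, the product to the right, and the numbers on the atoms mark those whose bonds change. The numbers belong to their own reaction alone.

The reactant of the first reaction is an open chain with no ring anywhere and no formal charge. One end of the chain is a carbon-carbon double bond between C12 and C7. C12 bears a methyl group and one hydrogen. C7 bears an amino group and is also joined to N9, so this carbon of the double bond carries two nitrogens. N9 bears one hydrogen and links C7 to C5. C5 is a saturated carbon with four different partners: a hydroxyl group, the methyl carbon C13, N9 and one hydrogen. Hydrogens therefore sit on both methyl groups, on C12 and C5, on the amino group, on N9 and on the hydroxyl group.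

Now follow C13. The bond C5-C13 breaks, and C13 goes over to C12, where the bond C13-C12 forms. In the same step C7-C12 drops to a single bond and C7-N9 rises to a double bond. The methyl group travels whole: its carbon changes partner and keeps its three hydrogens.

The product is a branched chain. C12 now bears two methyl groups, one hydrogen and C7. C7 still bears its amino group. C5 keeps its hydroxyl group and its hydrogen. N9 now carries a formal positive charge and C5 a formal negative charge, which puts two opposite charges on neighbouring atoms of a chain that started with none.

Each barrier is counted from the minimum at the reactant end of the path; all stand at ωB97M-V/def2-TZVP on geometries from B3LYP-D3(BJ)/def2-SVP in the gas phase. Temperature 298.15 K; zero-point and thermal terms from a frequency calculation at B3LYP-D3(BJ)/def2-SVP. The barrier of the first reaction, kind by kind, in kcal/mol: 85.8 (electronic energy), 82.6 (with zero-point energy), 82.6 (enthalpy), 82.9 (free energy, harmonic, 1 atm), 82.7 (free energy, low modes after Grimme, 1 M).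

The second reaction begins from a ring. Its reactant is a five-membered ring made of a ketone carbon, a methylene carbon, C3, O6 and C8. C3 bears a doubly bound oxygen and is joined to O6, so C3 and O6 belong to an ester group built into the ring. C8 sits between O6 and the ketone carbon and bears two hydrogens, one of them H8. The other methylene carbon sits between the ketone carbon and C3. All the hydrogens of this molecule sit on these two methylene carbons.

H8 leaves C8 and goes over to C3: C8-H8 breaks and C3-H8 forms. In the same step C3-O6 breaks, and the ring opens. C8-O6 rises to a double bond. At the transition state the reacting atoms C3, O6, C8 and H8 form a ring of four atoms.

The product is an open chain, drawn with formal charges nowhere. C3 has become an aldehyde carbon bearing the former H8. C8 has become an aldehyde carbon too, with O6 as its oxygen. The ketone group keeps its place between the methylene carbon and C8.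

From electronic energy to free energy, the second reaction's barrier in kcal/mol reads 86.8 (electronic energy), 82.1 (zero-point energy added), 82.3 (enthalpy), 82.3 (free energy, harmonic, 1 atm), 82.0 (free energy, low modes after Grimme, 1 M). From 1 atm to 1 M neither free-energy barrier moves: in each reaction one species becomes one saddle point. What is left of the last step once the standard state is set aside, -0.2 in the first reaction and -0.3 kcal/mol in the second, is the low modes' treatment after Grimme.

Both drawings carry an atom from one carbon to another carbon. The first reaction starts and ends on an open chain, and the second reaction opens a ring. Nitrogen appears in the first reaction alone, while oxygen appears in both. The first reaction ends on a pair of formal charges, and the second reaction ends on three carbonyl groups where its reactant has two. Side by side, the drawings show a methyl carbon travelling in the first reaction and a hydrogen travelling in the second: one or more of the bonds that form or break in the second reaction end at a hydrogen atom, in the first reaction none does; both start from one molecule and end as one; the two are paired because their electronic barriers lie within 5.0 kcal/mol, their heavy atoms within three, they share no molecule and are not of one class. The two barriers lie within 1.0 kcal/mol of each other at both ends of the series, in electronic energy and in free energy (low modes after Grimme, 1 M). Zero-point energy gives +1.5, the step to enthalpy -0.2, the step to free energy +0.3 and the last step +0.1 kcal/mol to the first reaction's barrier less the second's: in sum +1.7 kcal/mol, from -1.0 kcal/mol in electronic energy to +0.7 kcal/mol in free energy (low modes after Grimme, 1 M); a plus raises the first reaction's barrier against the second's. The largest of the four parts is that of zero-point energy; among pairs of this kind (a hydrogen at the changing bonds in one reaction alone; both from one molecule to one) chosen as this one is, computed alike, in which one step leads at all, it is that step in 74 of every 100. With zero-point energy the second reaction's barrier changes by -4.7 and the first reaction's by -3.2 kcal/mol: the lower step is the second reaction's.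

The bond C8-H8 sits in the ring of the second reaction's reactant, on the methylene carbon between O6 and the ketone carbon. As drawn, the first reaction starts with twelve bonds to hydrogen, the second with four. The first reaction has twelve modes above 2,500 cm-1 in the reactant and twelve at the saddle point; the second has four and three; in both the first count equals the number of bonds to hydrogen atoms; the second reaction has one such mode fewer at its saddle point and one bond to hydrogen that breaks, C8-H8; the first reaction has none fewer and none that breaks. The modes above 2,500 cm-1 move the first reaction's barrier by -0.4 and the second's by -4.5 kcal/mol: the second reaction's part is the lower; all other modes together move the first's by -2.8 and the second's by -0.2 kcal/mol. As in 79 of 100 pairs of this kind, the reaction with a hydrogen among the atoms whose bonds form or break has the lower zero-point step; this share is counted over all pairs of the kind, and asks only which zero-point step is the lower. Stretches of bonds to hydrogen make up the modes above 2,500 cm-1; the second reaction's saddle point has one such stretch fewer than the reactant, that of the bond to hydrogen that breaks, and that stretch's zero-point energy comes off the barrier; of the gap of 4.1 kcal/mol that the modes above 2,500 cm-1 put between the two zero-point steps, all other modes together close 2.6 kcal/mol again.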